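A: Take the step as drawn: `COC(=O)[C:7]1=[CH:6][C@H:1]2C[C@@H](SC)[C@@H:5]1[O:3][C:2]2=O>>COC(=O)[C:7]1=[CH:5][C@H](SC)C[CH:1]=[CH:6]1.O=[C:2]=[O:3]`. C7 carries the ester group and is double-bonded to C6. C5 carries O3, the ring oxygen of the lactone, and the carbon next to C5 carries the methylthio group. C1 carries C2, the lactone carbonyl carbon.

B: And the ring around them?

A: The carbocycle is six-membered, with the lactone as a bridge across it.

B: Which bonds have to go?

A: C1-C2 and C5-O3 break. C6-C7 drops to a single bond, C1-C6 rises to a double bond, C7-C5 rises to a double bond, and O3-C2 rises to a double bond.

A: The step drawn here, read from left to right, is a retro-Diels-Alder loss of carbon dioxide from the bicyclic adduct of a 2-pyrone and an alkene.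

B: What would one expect from the structures alone?

A: The forecaster reasoned that C5-O3 was the weaker bond. C1-C2 should lag behind it as the stronger one. The forecaster pictured a concerted passage with no intermediate on the path. It thought that both bonds had to stretch considerably before the fragments gained their stabilization, so the transition state should lie roughly midway. The forecaster argued that the stable fragments and the conjugation of the diene with the ester group would ease the barrier.

B: Then walk the path. On what terms do we read it?

A: Barriers are counted from the minimum at the reactant end of the path; unless something else is named they are given in electronic energy, in the gas phase, at B3LYP-D3(BJ)/def2-SVP. By bond order is meant the Wiberg bond order in the IAO basis.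

B: What do C5-O3 and C1-C2 look like on the way up?

A: 26% into the stretch of the path in which the bonds change, the electronic energy at B3LYP-D3(BJ)/def2-SVP in the gas phase stands at 22.0 kcal/mol above the minimum at the reactant end of the path; C1-C2 is 1.59 Å long (bond order 0.84), C5-O3 is 1.91 Å long (0.60).

B: Where does the transition state lie?

A: The transition state comes at 50% of the stretch of the path in which the bonds change. The blind forecast that the transition state would be central holds: judged by how far the bond changes have come at the transition state, 54% on average (under 40% early, over 60% late), the transition state is central; the per cent of the stretch says where it lies on the way, which is another measure.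

B: Do C5-O3 and C1-C2 change together or one after the other?

A: C5-O3 is half changed at 37% of the stretch of the path in which the bonds change; C1-C2 is half changed at 58% of that stretch. The blind forecast that C5-O3 would change before C1-C2 along the path holds: along the path C1-C2 lags behind C5-O3.

B: And the shape of the whole profile?

A: The forecast that the path would run in one stage holds: the path runs in one stage.

B: How high is the pass?

A: The calculation gives a barrier in electronic energy above the minimum at the reactant end of the path at ωB97M-V/def2-TZVP//B3LYP-D3(BJ)/def2-SVP in the gas phase that comes to 35.9 kcal/mol. Beside it, the path's own profile has a barrier in electronic energy above the minimum at the reactant end of the path at B3LYP-D3(BJ)/def2-SVP in the gas phase that comes to 29.0 kcal/mol. The blind forecast of 30.0 kcal/mol for the barrier in electronic energy above the minimum at the reactant end of the path at B3LYP-D3(BJ)/def2-SVP in the gas phase lies 1.0 kcal/mol over the calculated value and counts as a hit.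

B: What remains of C1-C2 and C5-O3 beyond the transition state?

A: 76% into the stretch of the path in which the bonds change, the electronic energy at B3LYP-D3(BJ)/def2-SVP in the gas phase stands at 20.8 kcal/mol above the minimum at the reactant end of the path; C1-C2 is 2.11 Å long (bond order 0.23), C5-O3 is 2.32 Å long (0.07). At 76% of that stretch the path is not yet at its end: the energy there lies 32.4 kcal/mol above the minimum at the product end of the path. The step has a -11.6 kcal/mol reaction energy in electronic energy between the minima at the two ends of the path at B3LYP-D3(BJ)/def2-SVP in the gas phase.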